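`[CH2:3]=[N+:4]=[N-:1].Fc1ccc(C[C:7]#[CH:5])cc1>>Fc1ccc(C[C:7]2=[CH:5][N:1]=[N:4][CH2:3]2)cc1`

`C[CH:3]=[N+:4]=[N-:1].Fc1ccc(C[C:7]#[CH:5])cc1>>C[C@H:3]1[N:4]=[N:1][CH:5]=[C:7]1Cc1ccc(F)cc1`

As drawn, from left to right, either reaction is a 1,3-dipolar cycloaddition of a diazo compound to an alkyne.

The single change between the two structures lies on C3 of the diazo compound: in the hydrogen member C3 carries two hydrogens, and in the methyl member a methyl group replaces one of them. The diazo compound is diazomethane in the hydrogen member and diazoethane in the methyl member, each a chain of C3, N4 and N1 drawn with a positive charge on N4 and a negative charge on N1. The partner is the same in both reactions: a terminal alkyne whose triple bond joins C5, which bears a hydrogen, to C7, which bears a methylene link to a benzene ring with fluorine para to that link. In both reactions two bonds form, C3-C7 and N1-C5, and none is drawn as breaking. C3-N4 drops to a single bond, and the triple bond C7-C5 becomes a double bond. The methyl group therefore stands directly on a reacting atom, C3, which takes up one of the new bonds. Each product is a ring of five atoms, running C3, N4, N1, C5, C7, with a double bond between N4 and N1 and the fluorobenzyl group on C7. In the product of the methyl member, C3 is a stereocentre, drawn as one enantiomer.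

No structure is optimised anew for either level: the geometries are those of B3LYP-D3(BJ)/def2-SVP; the numbers compared are electronic energies in the gas phase; two barriers that lie 1.0 kcal/mol or less apart count as too close to call; the zero of both barriers is the separated molecules.

The hydrogen member comes to a barrier of 19.5 kcal/mol at B3LYP/def2-SVP, the methyl member to one of 18.3 kcal/mol; between the two lies a gap of 1.2 kcal/mol, the methyl member being the lower.

At B3LYP-D3(BJ)/def2-SVP the calculation gives 13.1 kcal/mol for the hydrogen member and 9.9 kcal/mol for the methyl member: the methyl member has the lower one, by 3.2 kcal/mol.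

Set against B3LYP/def2-SVP, B3LYP-D3(BJ)/def2-SVP moves the hydrogen member's barrier by -6.4 kcal/mol and the methyl member's by -8.4 kcal/mol; taken as the methyl member's barrier less the hydrogen member's, the gap is -1.2 kcal/mol at B3LYP/def2-SVP and -3.2 kcal/mol at B3LYP-D3(BJ)/def2-SVP, a move of 2.0 kcal/mol.

Taking the counted pairs of the class together, 327 pairs of 313 reactions, by size, the median move is 6.9 kcal/mol for a barrier and 0.7 kcal/mol for a gap, and eight gaps of ten move by 1.8 kcal/mol or less; 238 of the pairs have a gap that is called at B3LYP/def2-SVP: at B3LYP-D3(BJ)/def2-SVP the order is kept in 184 of these, turned round in 11 and too close to call in 43; the count holds this pair too.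

As for a further pair of this class, the gap at B3LYP/def2-SVP carries over to B3LYP-D3(BJ)/def2-SVP as it is, within 1.8 kcal/mol in eight cases of ten; the barriers themselves move at least twice as far: 6.9 kcal/mol in the median against 0.7 kcal/mol; how true either level is lies outside these numbers.

This pair's own move of the gap, 2.0 kcal/mol, lies beyond the 1.8 kcal/mol of eight in ten; the order of the two holds, with the methyl member the lower at B3LYP/def2-SVP as at B3LYP-D3(BJ)/def2-SVP.

How often such an estimate holds was counted on some computed cases of the class; for further cases it may hold less often.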